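Take the structures as drawn: `CC(=O)c1ccc(/[C:5](=[CH:8]/[C:3](C)=[O:1])[CH3:4])cc1>>CC(=O)c1ccc([C:5](/[CH:8]=[C:3](/C)[OH:1])=[CH2:4])cc1`. On the left, C5 carries the methyl carbon C4 and a benzene ring with an acetyl group at its opposite position, and C5 is double-bonded to C8. C8 bears one hydrogen and is joined to C3, a carbonyl carbon that holds O1 and a further methyl group. H4 on C4 and the carbonyl oxygen O1 stand at the two ends of the chain C4, C5, C8, C3, O1.

As drawn, from left to right, this step is a [1,5] sigmatropic shift of hydrogen from a methyl group, cis to the carbonyl group, to the oxygen of an enone or enal, giving a dienol.

Which bonds does the drawing change? The H4-O1 bond forms and the H4-C4 bond breaks. C4-C5 rises to a double bond, and C8-C3 rises to a double bond. C5-C8 drops to a single bond, and C3-O1 drops to a single bond. The benzene ring and its acetyl group are drawn alike on both sides.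

How high is the saddle point between these two structures? Does that height stay put from one kind of energy to the next? And where does the step end?

Begin with the height and the terms of the count: what follows is electronic energy at ωB97M-V/def2-TZVP on geometries from B3LYP-D3(BJ)/def2-SVP in the gas phase wherever nothing else is named, with each barrier counted from the reactant at its lowest located minimum. The saddle point carries a barrier of 28.9 kcal/mol above the reactant at its lowest located minimum, in electronic energy at ωB97M-V/def2-TZVP//B3LYP-D3(BJ)/def2-SVP in the gas phase.

What does the zero-point term do to this height? With that term included, the step shows a barrier of 26.2 kcal/mol above the reactant at its lowest located minimum, in electronic energy with zero-point energy at ωB97M-V/def2-TZVP//B3LYP-D3(BJ)/def2-SVP in the gas phase.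

And enthalpy? Here the step has a barrier of 25.5 kcal/mol above the reactant at its lowest located minimum, in enthalpy at ωB97M-V/def2-TZVP//B3LYP-D3(BJ)/def2-SVP in the gas phase.

What of free energy? The saddle point now stands at a barrier of 27.3 kcal/mol above the reactant at its lowest located minimum, in free energy (harmonic, 1 atm) at ωB97M-V/def2-TZVP//B3LYP-D3(BJ)/def2-SVP in the gas phase. Once the low modes are treated apart, the step has a barrier of 27.0 kcal/mol above the reactant at its lowest located minimum, in free energy (low modes after Grimme, 1 atm) at ωB97M-V/def2-TZVP//B3LYP-D3(BJ)/def2-SVP in the gas phase.

What remains is the standard state. A standard state names the concentration to which a free energy refers, a fixed pressure for a gas and a fixed molarity for a dissolved species. On the molar footing, the harmonic treatment gives a barrier of 27.3 kcal/mol above the reactant at its lowest located minimum, in free energy (harmonic, 1 M) at ωB97M-V/def2-TZVP//B3LYP-D3(BJ)/def2-SVP in the gas phase. The low-mode treatment on that footing gives a barrier of 27.0 kcal/mol above the reactant at its lowest located minimum, in free energy (low modes after Grimme, 1 M) at ωB97M-V/def2-TZVP//B3LYP-D3(BJ)/def2-SVP in the gas phase.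

Where, then, does the step lead?

The path shows a reaction energy of 10.2 kcal/mol between the minima at the two ends of the path, in electronic energy at B3LYP-D3(BJ)/def2-SVP in the gas phase.

The step ends on a reaction energy of 8.8 kcal/mol between the minima at the two ends of the path, in electronic energy at ωB97M-V/def2-TZVP//B3LYP-D3(BJ)/def2-SVP in the gas phase.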